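`CC(C)(C)[C:3]1=[CH:2][C@@H:7](C)[C:5](=[O:4])[CH2:6]1`

Reading the drawing: a tert-butyl group sits on C3, a methyl group and one hydrogen sit on C7, and C5 is the carbonyl carbon, flanked by C7 and the methylene carbon C6: `CC(C)(C)[C:3]1=[CH:2][C@@H:7](C)[C:5](=[O:4])[CH2:6]1>>CC(C)(C)[C:3](/[CH:2]=[CH:7]/C)=[CH2:6].[C-:5]#[O+:4]`. As drawn, from left to right, this step is a cheletropic loss of carbon monoxide from a cyclic ketone to a diene. The reactant is a five-membered ring of C3, C2, C7, C5 and C6, with a ring double bond between C2 and C3 and a stereocentre at C7. C7 and C6 lie between that double bond and the carbonyl group. Two bonds break, C7-C5 and C6-C5, and they are the two ring bonds at C5. C5 leaves with O4 as carbon monoxide; C5-O4, drawn double in the ketone, is drawn triple there, with a formal negative charge on C5 and a formal positive charge on O4. In the open-chain product, C7-C2 rises to a double bond, drawn trans, and C3-C6 rises to a double bond with C6 as the methylene end. C2-C3 drops to a single bond and links the two double bonds of the diene. The stereocentre at C7 is gone.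
The structures are the gas-phase ones throughout, and a solvent model is laid on them in single-point calculations; each barrier stands above the reactant at its lowest located minimum; the level is B3LYP-D3(BJ)/def2-SVP throughout, and the kind of energy is electronic. This step's barrier is 53.5 kcal/mol in the gas phase and 55.5 kcal/mol in a conductor-like polarizable continuum model of acetonitrile: a change of +2.0 kcal/mol. Among the steps counted for the class, 453 in all, a median shift of +1.9 kcal/mol is found, and a span of +1.0 kcal/mol to +2.4 kcal/mol for eight of ten; this step is one of the counted; it lies within that span. When a further step of the class is taken up, the class's rule gives that step's barrier in the conductor-like model of acetonitrile as the one in the gas phase plus 1.9 kcal/mol; the margin that goes with the estimate is 0.9 kcal/mol, the farthest that the span runs from its median; the margin takes up the spread of the shift: how near a continuum model comes to a real solvent is another matter. Worked through for this step, 53.5 kcal/mol plus 1.9 kcal/mol equals 55.4 kcal/mol; in the conductor-like model of acetonitrile the calculation finds 55.5 kcal/mol; the gap, 0.1 kcal/mol, lies inside the margin; had nothing been added, 2.0 kcal/mol would lie between the two.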